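`C[C:8](C)(/[CH:2]=[CH:1]/c1ccc(F)cc1)[O:3][C:7]#[N:4]`

Before trusting any barrier, look at what the drawing settles. C8 carries two methyl groups and the oxygen O3, and it stands next to the double bond C2-C1. The other end of that double bond, C1, bears a fluorophenyl ring. O3 also carries the cyano group, with C7 triple-bonded to N4. The step as drawn is `C[C:8](C)(/[CH:2]=[CH:1]/c1ccc(F)cc1)[O:3][C:7]#[N:4]>>C[C:8](C)=[CH:2][C@@H:1](c1ccc(F)cc1)[N:4]=[C:7]=[O:3]`. The step drawn here, read from left to right, is a [3,3]-sigmatropic rearrangement of an allylic cyanate or thiocyanate to an isocyanate or isothiocyanate. The new bond N4-C1 forms, O3-C8 breaks, C8-C2 and O3-C7 rise to double bonds, C7-N4 drops from a triple to a double bond and C2-C1 drops to a single bond. At the transition state the reacting atoms form a ring of six atoms.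

How high is the barrier of this step? A sceptic first asks what the word means here. Which kind of energy is quoted, and from which zero? How far does the figure move with the kind of energy, and how far with the level of theory? Unless something else is named, barriers are counted from the reactant at its lowest located minimum and given in electronic energy, in the gas phase, at ωB97M-V/def2-TZVP//B3LYP-D3(BJ)/def2-SVP. On that footing the calculation finds a barrier of 14.5 kcal/mol above the reactant at its lowest located minimum, in electronic energy at ωB97M-V/def2-TZVP//B3LYP-D3(BJ)/def2-SVP in the gas phase.

What happens once zero-point energy enters? The saddle point then stands at a barrier of 13.3 kcal/mol above the reactant at its lowest located minimum, in electronic energy with zero-point energy at ωB97M-V/def2-TZVP//B3LYP-D3(BJ)/def2-SVP in the gas phase. Going from electronic energy to electronic energy with zero-point energy at B3LYP-D3(BJ)/def2-SVP in the gas phase lowers the barrier, counted from the reactant at its lowest located minimum, by 1.2 kcal/mol.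

The next quantity needs a definition. The enthalpy of activation is the difference in enthalpy between the transition state and the reactant. For this step the calculation has a barrier of 13.2 kcal/mol above the reactant at its lowest located minimum, in enthalpy at ωB97M-V/def2-TZVP//B3LYP-D3(BJ)/def2-SVP in the gas phase. Going from electronic energy to enthalpy at B3LYP-D3(BJ)/def2-SVP in the gas phase lowers the barrier, counted from the reactant at its lowest located minimum, by 1.3 kcal/mol.

What about free energy? The harmonic treatment yields a barrier of 14.1 kcal/mol above the reactant at its lowest located minimum, in free energy (harmonic, 1 atm) at ωB97M-V/def2-TZVP//B3LYP-D3(BJ)/def2-SVP in the gas phase. Going from electronic energy to free energy (harmonic, 1 atm) at B3LYP-D3(BJ)/def2-SVP in the gas phase moves the barrier, counted from the reactant at its lowest located minimum, by 0.4 kcal/mol: the two values count as about the same.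

Does the treatment of low modes matter? With it the value is a barrier of 13.6 kcal/mol above the reactant at its lowest located minimum, in free energy (low modes after Grimme, 1 atm) at ωB97M-V/def2-TZVP//B3LYP-D3(BJ)/def2-SVP in the gas phase. Going from electronic energy to free energy (low modes after Grimme, 1 atm) at B3LYP-D3(BJ)/def2-SVP in the gas phase moves the barrier, counted from the reactant at its lowest located minimum, by 0.9 kcal/mol: the two values count as about the same.

One question about free energy remains open: the standard state. The harmonic route now gives a barrier of 14.1 kcal/mol above the reactant at its lowest located minimum, in free energy (harmonic, 1 M) at ωB97M-V/def2-TZVP//B3LYP-D3(BJ)/def2-SVP in the gas phase. The route with treated low modes gives a barrier of 13.6 kcal/mol above the reactant at its lowest located minimum, in free energy (low modes after Grimme, 1 M) at ωB97M-V/def2-TZVP//B3LYP-D3(BJ)/def2-SVP in the gas phase.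

And the level of theory? The barrier in electronic energy above the reactant at its lowest located minimum in the gas phase, always with the saddle point and the minima on both sides as optimised at B3LYP-D3(BJ)/def2-SVP, comes to 8.5 kcal/mol at B3LYP-D3(BJ)/def2-SVP, 7.8 kcal/mol at B3LYP-D3(BJ)/6-31G(d), 10.3 kcal/mol at PBE0-D3(BJ)/def2-TZVP, 12.9 kcal/mol at ωB97X-D/6-311+G(d,p) and 14.5 kcal/mol at ωB97M-V/def2-TZVP. Each of these can be held against the level of the geometry itself, one at a time. From B3LYP-D3(BJ)/def2-SVP to B3LYP-D3(BJ)/6-31G(d)//B3LYP-D3(BJ)/def2-SVP the barrier, counted from the reactant at its lowest located minimum, moves by 0.7 kcal/mol: the two values count as about the same; both barriers are in electronic energy in the gas phase. Next, from B3LYP-D3(BJ)/def2-SVP to PBE0-D3(BJ)/def2-TZVP//B3LYP-D3(BJ)/def2-SVP the barrier, counted from the reactant at its lowest located minimum, rises by 1.8 kcal/mol; both barriers are in electronic energy in the gas phase. Then, from B3LYP-D3(BJ)/def2-SVP to ωB97X-D/6-311+G(d,p)//B3LYP-D3(BJ)/def2-SVP the barrier, counted from the reactant at its lowest located minimum, rises by 4.4 kcal/mol; both barriers are in electronic energy in the gas phase.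

Where does the step lead? The path has a reaction energy that comes to -24.1 kcal/mol between the minima at the two ends of the path, in electronic energy at B3LYP-D3(BJ)/def2-SVP in the gas phase. The path also has a reaction energy that comes to -20.5 kcal/mol between the minima at the two ends of the path, in electronic energy at ωB97M-V/def2-TZVP//B3LYP-D3(BJ)/def2-SVP in the gas phase.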